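Which bonds have to be made and broken, and between which labelled atoms, in the step `C[c:3]1[n:11][n:5][cH:2][n:4][n:10]1.CS(=O)(=O)[C:1](C)=[CH2:7]>>CS(=O)(=O)[C@:1]1(C)[C@:3]2(C)[N:11]=[N:5][C@@H:2]([N:4]=[N:10]2)[CH2:7]1`?

The step drawn here, read from left to right, is a Diels-Alder reaction of an azine with an alkene.

Two bonds have to be made, C3-C1 and C2-C7, both between carbon atoms. No bond has to be broken outright: each remaining change is a change of bond order.

The azine `C[c:3]1[n:11][n:5][cH:2][n:4][n:10]1` is a tetrazine, a six-membered ring of four nitrogen atoms and two carbon atoms, read round as C3, N11, N5, C2, N4, N10. The two ring carbons stand opposite each other. C3 is bonded to N10 and N11 and carries a methyl group; C2 is bonded to N4 and N5 and carries a hydrogen atom. N10 is bonded to N4, and N11 to N5.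

The alkene `[CH2:7]=[C:1](C)S(C)(=O)=O` is a methyl sulfone. C1 is its substituted end and carries a methyl group and the methylsulfonyl group, attached through sulfur; C7 is its methylene end.

The labels pair the atoms: C3, with its methyl group, is joined to C1, and C2, with its hydrogen atom, is joined to C7. C1-C7 drops to a single bond. In the ring, C3-N10, C3-N11, N4-C2 and N5-C2 each drop to a single bond, while N10-N4 and N11-N5 each rise to a double bond.

The product `C[C@:1]1(S(C)(=O)=O)[CH2:7][C@H:2]2[N:5]=[N:11][C@:3]1(C)[N:10]=[N:4]2` is bicyclic, with three six-membered rings that share C3 and C2 as bridgeheads. C1 and C7 now span these two atoms as a two-carbon bridge; the other two bridges are the nitrogen pairs, N11 with N5 and N10 with N4. C3 now bears its methyl group, N10, N11 and C1; C2 bears its hydrogen atom, N4, N5 and C7. C1 bears C3, C7, its methyl group and the sulfonyl sulfur, and C7 bears C1, C2 and two hydrogen atoms.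

Both barriers count from the separated molecules, at B3LYP-D3(BJ)/def2-SVP, with geometries and harmonic frequencies of that level, as ideal gases at 298.15 K and 1 atm each; in this class two molecules meet at the saddle point.

Added here are the changes in zero-point energy and thermal enthalpy and the entropy term, which is minus the temperature times the change in entropy.

In electronic energy 11.0 kcal/mol, in free energy 28.5 kcal/mol: this reaction's correction comes to +17.5 kcal/mol.

The entropy term alone comes to +16.6 kcal/mol: at the saddle point two molecules move as one unit, and free motion has turned into vibration.

Over 223 counted reactions of the class: a median of +16.0 kcal/mol, +15.1 kcal/mol to +17.0 kcal/mol for four in five; here it lies over that range.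

What to try on a further reaction of the class: add 16.0 kcal/mol, allow a margin of 1.0 kcal/mol; at least four cases in five stayed inside that.

Here: 11.0 kcal/mol plus 16.0 kcal/mol makes 27.0 kcal/mol, against 28.5 kcal/mol computed: 1.5 kcal/mol apart, outside the margin.

How often such an estimate holds was counted on some computed cases of the class; for further cases it may hold less often.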